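The forecaster thought first of the carbonyl carbon of the smaller molecule: it reasoned that this carbon would be the main accepting site. It expected the other molecule to come in so that the two new bonds would differ a great deal in maturity at the saddle point.

Let us put the atoms on the board before we follow that any further. We write `O=[C:4]=[CH2:9].CO[C:5](OC)=[CH2:2]>>CO[C:5]1(OC)[C:4](=O)[CH2:9][CH2:2]1`, and partner A is `[CH2:9]=[C:4]=O`, which bears C4 and C9, and partner B is `[CH2:2]=[C:5](OC)OC`, which bears C2 and C5. C4 carries the carbonyl oxygen and C9 is the methylene end next to it. C5 carries both methoxy groups and C2 is its methylene neighbour. As drawn, C4-C5 forms and C9-C2 forms, and a four-membered ring with a ketone in it results, `CO[C:5]1(OC)[CH2:2][CH2:9][C:4]1=O`. C9-C4 drops to a single bond. C5-C2 drops to a single bond as well.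

Now the rest of the reasoning. The forecaster judged this way of joining the ends to be the less natural one for the pair. It reasoned that the two methoxy groups would make C2 the nucleophilic end and that C5 would be the carbon to carry positive charge. It argued that joining C5 to C4 would forfeit the charge-transfer help that the other orientation would enjoy. The barrier was therefore expected to lie above that of such an alkene reacting in its natural sense, and the forecaster thought that it would be softened somewhat by the raised donor orbital. For the geometry, the forecaster reasoned that C4-C5 should be the more advanced bond since the accepting orbital would be largest at C4. It expected C9-C2 to stay longer, since the methylene end was thought to engage weakly. With the two bonds at such different stages, the forecaster concluded that the saddle point would be central.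

We turn to the calculation, geometry first. What does the optimised saddle point look like at the methylene ends? It has C9-C2 measuring 2.40 Å at the transition state. On this distance, the forecast of 2.45 Å for C9-C2 was 0.05 Å too long, which counts as a hit. The other contact is the one at the carbonyl carbon, and here the structure shows C4-C5 measuring 1.75 Å. The forecast of 2.05 Å for C4-C5 was 0.30 Å too long. For scale, the ring at the end of the path has C9-C2 measuring 1.55 Å at the product end of the path and C4-C5 measuring 1.57 Å.

Next we ask where the electrons go. A word on definitions: charges are IAO charges and bond orders are Wiberg bond orders in the IAO basis, at B3LYP-D3(BJ)/def2-SVP. Between the frontier orbitals, the gap from the HOMO of partner B to the LUMO of partner A at B3LYP-D3(BJ)/def2-SVP, 4.6 eV, is smaller than the gap from the HOMO of partner A to the LUMO of partner B at B3LYP-D3(BJ)/def2-SVP, 8.2 eV. In the computed structure partner A has taken up 0.22 e of charge at the transition state. For the two new bonds, the bond order of C9-C2 at the transition state, 0.38, is smaller than that of C4-C5, 0.59. The two old double bonds appear with a bond order of 1.36 for C9-C4 at the transition state and a bond order of 1.16 for C5-C2.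

How high is the climb? Our convention: energies are given in electronic energy at ωB97M-V/def2-TZVP//B3LYP-D3(BJ)/def2-SVP in the gas phase, unless something else is named, and a barrier is counted from the separated molecules. We can split the cheaper number into its parts. Bending the molecules costs something, and the electronic distortion energy of partner A at B3LYP-D3(BJ)/def2-SVP in the gas phase, 33.8 kcal/mol, is larger than that of partner B, 19.3 kcal/mol. Against that stands an electronic interaction energy of -20.5 kcal/mol between the two distorted partners at the transition state at B3LYP-D3(BJ)/def2-SVP in the gas phase. At the geometry level we find a 32.7 kcal/mol barrier in electronic energy above the separated molecules at B3LYP-D3(BJ)/def2-SVP in the gas phase. The ring itself comes with a reaction energy of -21.6 kcal/mol in electronic energy between the separate, relaxed molecules of the two sides at ωB97M-V/def2-TZVP//B3LYP-D3(BJ)/def2-SVP in the gas phase. The single-point refinement yields a 37.9 kcal/mol barrier in electronic energy above the separated molecules at ωB97M-V/def2-TZVP//B3LYP-D3(BJ)/def2-SVP in the gas phase. For that quantity, the blind forecast of 22.0 kcal/mol for the barrier in electronic energy above the separated molecules at ωB97M-V/def2-TZVP//B3LYP-D3(BJ)/def2-SVP in the gas phase was 15.9 kcal/mol too low.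

That leaves the place of the saddle point between the two ends of the path. In bond-order terms, C4-C5 stands at 67% of its change in bond order at the transition state, while C9-C2 stands at 38% of its change in bond order. We also note that on average the two forming bonds stand at 53% of their change in bond order. As to its position, the blind forecast that the transition state would be central holds: this is a central transition state.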